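What number is "the barrier" of the step `[N:9]1(CCC2(CC1)ON=C(c1ccc(cc1)-c1ccc(OC)cc1)N2)Cc1ccccc1.C[CH2:6][Br:1]>>COc1ccc(-c2ccc(C3=NO[C@]4(CC[N@+:9](Cc5ccccc5)([CH2:6]C)CC4)N3)cc2)cc1.[Br-:1]`? N9-C6 forms and C6-Br1 breaks. In the substrate N9 carries a benzyl group and two ring carbons. In the product it carries these three and C6 of an ethyl group, four carbons in all, with a formal positive charge, and bromide stands beside it as an anion. The change drawn is an SN2 attack on an alkyl halide by a tertiary amine.

Three questions are open. How high is the saddle point? Which way does the number go when the kind of energy changes? And what happens to it when the reference changes?

Throughout, energies are gas-phase electronic energy, counted from the separated molecules, unless noted. The neural network potential OrbMol v2 produced energies and structures.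

The bare electronic energy comes first: this step has a barrier of 25.9 kcal/mol in electronic energy above the separate molecules. The barrier belongs to one starting conformer.

The next kind of energy here is free energy. In the treatment of low modes after Grimme, the entropy of each vibration is placed between that of a harmonic oscillator and that of a free rotor, nearer the rotor the softer the vibration, while zero-point energy and enthalpy stay harmonic. With this treatment the same saddle point stands at a barrier of 40.4 kcal/mol in free energy (298 K, 1 atm, low modes treated after Grimme) above the isolated molecules. Free energy in place of electronic energy raises the barrier measured from the separate molecules by 14.5 kcal/mol.

There remains the reference. Two partners offer two zeros: the molecules apart, or the pair held together. The second choice gives a barrier of 32.2 kcal/mol in electronic energy above the complex of the two partners. The electronic barrier is 6.3 kcal/mol higher from the partners' complex than from the isolated molecules. In free energy, the second choice gives a barrier of 33.4 kcal/mol in free energy above the complex of the two partners. The potential approximates ωB97M-V/def2-TZVPD.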